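`COc1ccc([C:1](CCC(C)C)=[O:7])cc1O[C@H]1CCOC1.[IrH+:5]1<-2<-3<-4<-5(<-[NH2:6]CC[N:3]1S(C)(=O)=O)<-[c]1([c]2([c]3(C)[c-]4([c]15C)C)C)C>>COc1ccc([C@H:1](CCC(C)C)[OH:7])cc1O[C@H]1CCOC1.[Ir+:5]<-1<-2<-3<-45(<-[c-]6([c]4(C)[c]1(C)[c]3(C)[c]62C)C)[N:3](CC[NH:6]5)S(=O)(C)=O`

You asked what this ketone does beside the iridium hydride, and the walk begins at the methoxy group. Step from it onto the benzene ring, pass the neighbouring ring carbon that bears an oxolanyl ether, and go round to the ring carbon opposite the methoxy group. Attached there is C1, which holds O7 and a branched alkyl chain. Now cross to the partner, where H5 sits on Ir5 and H6 sits on N6. An ethylene bridge ties N6 to N3, and both nitrogens hold the metal.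

The change drawn is a transfer of two hydrogens, one from iridium and one from nitrogen, to a carbonyl group. In the drawing C1-H5 and O7-H6 form while Ir5-H5 and N6-H6 break. The geometries and energies were produced by OrbMol v2, which is a neural network potential. The ligands of Ir5 at the start include pentamethylcyclopentadienyl and a mesylated ethylenediamine.

The drawing still leaves some matters open. What charge does the complex carry? The charges drawn on the metal and on its ring cancel, and the complex is neutral. Do the partners stay apart? At the start and at the end the two molecules make up one complex. How is the ketone turned against the metal? In the arrangement computed, the aromatic ring on C1 points away from the ring ligand of Ir5.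

Take the departing hydrogens first. Before the step Ir5-H5 is 1.59 Å, at the transition state 1.85 Å. Before the step N6-H6 is 1.02 Å, at the transition state 1.20 Å. At the transition state the hydride lies nearer to carbon than to the metal but still bridges both, and the proton is on the move. The angle Ir5-H5-C1 is 153° in the transition structure.

Then follow the arriving ones. C1-H5 is 1.27 Å at the saddle and 1.10 Å after the step. After the step O7-H6 reads 0.98 Å. No length is given for O7-H6 at the saddle, where the method is less sure.

The frame around them moves as well. At the transition state O7-C1 reads 1.33 Å; it is 1.22 Å before the step and 1.41 Å after the step. Ir5-N6 is 2.15 Å before the step, 2.09 Å at the transition state and 1.98 Å after the step. At the saddle point Ir5-N3 reads 2.09 Å; it is 2.13 Å before the step and 2.00 Å after the step.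

Now we come to the energies. OrbMol v2 approximates ωB97M-V/def2-TZVPD; a small network trained at this level on like steps corrected its electronic energies. Zero-point energy is missing from the electronic energies, and a hydrogen moves in this step. Barriers count from the first minimum, as gas-phase electronic energy. The path from the start makes a climb of 24.9 kcal/mol to the saddle point. One arrangement and conformer of the partners was followed, and a lower one may exist. Counted from the start, the final form is 7.0 kcal/mol higher.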